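`COC[S@:4](=O)[O:5][CH2:9][CH:3]=[CH2:8]`

Which bonds change in this step, and what sits at its reacting atoms?

Let us take the drawing slowly. The sulfur S4 carries a methoxymethyl group, one oxo oxygen and O5, and O5 carries an allyl chain: its methylene C9 is joined to C3, and C3 is doubly bonded to the end methylene C8. The step as drawn is `COC[S@:4](=O)[O:5][CH2:9][CH:3]=[CH2:8]>>COC[S@@:4](=O)([CH2:8][CH:3]=[CH2:9])=[O:5]`. The step drawn here, read from left to right, is a [2,3] rearrangement of an allyl sulfinate to an allyl sulfone. The sulfone on the right has four groups on S4: the methoxymethyl group, two oxo oxygens, one of them O5, and the allyl chain, now attached through C8. C8-S4 is the new bond, and C9-O5 is lost. O5-S4 rises to a double bond, C3-C9 rises to a double bond, and C8-C3 drops to a single bond. C9 is now the end methylene of the allyl chain. At the transition state the reacting atoms form a ring of five atoms.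

Both levels are run on one set of geometries, from B3LYP-D3(BJ)/def2-SVP; each reaction energy is taken between the reactant and the product, each at its lowest located minimum; the energies are electronic, in the gas phase. The reaction energy of this step is 1.2 kcal/mol at B3LYP-D3(BJ)/def2-SVP, -13.0 kcal/mol at ωB97M-V/def2-TZVP: a shift of -14.2 kcal/mol; the two levels give the reaction energy opposite signs. Within the class, over 97 counted steps, the same change of level shifts the reaction energy by -14.6 kcal/mol in the median, by -15.5 kcal/mol to -13.5 kcal/mol in eight of ten; this step is among those counted and lies inside that span. For a further step of this class, the estimate of the reaction energy at ωB97M-V/def2-TZVP is the value at B3LYP-D3(BJ)/def2-SVP less 14.6 kcal/mol, usually to within 1.1 kcal/mol (how far the span above reaches from its median); that margin is on the change of level alone. On this step: 1.2 kcal/mol less 14.6 kcal/mol gives -13.4 kcal/mol, against -13.0 kcal/mol at ωB97M-V/def2-TZVP, 0.4 kcal/mol away, inside the margin.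

How often such an estimate holds was counted on some computed cases of the class; for further cases it may hold less often.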